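`c1cncc(-c2n3ncnc([NH2:4])[c:5]3[c:6](-[c:8]3[cH:2]cn[n:9]3[CH:7]3CCCCC3)[cH:1]2)c1`

We start at C6-C8, the single bond that carries a pyrazole ring on a pyrrolotriazine core, and we put the whole molecule on the board: `c1cncc(-c2n3ncnc([NH2:4])[c:5]3[c:6](-[c:8]3[cH:2]cn[n:9]3[CH:7]3CCCCC3)[cH:1]2)c1`. The step is a biaryl-type turn through the plane. Around C6-C8, N9 bears a branched alkyl carbon, C2 bears a hydrogen, C5 belongs to a fused ring and C1 bears a hydrogen. Now we name those neighbours in full. The branched carbon is the methine of a cyclohexyl ring, and H7 is its hydrogen. C5 is the fusion carbon of the core, and the carbon bonded to it holds an amino group, with H4 among its hydrogens. We tag the hydrogens on C2 and C1 as H2 and H1. A pyridine ring sits on the core carbon bonded to C1, away from the axis.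

With those labels in place, we ask what the drawing leaves open. Which atoms slide by each other as the pyrazole swings round? How far from the plane do the rings start, and how far in do they come? Which hydrogens meet on the way? Does the axis stretch, or does the angle at C6 open? How much energy does all this take, and do the ends lie level?

Going through the plane brings C5 past C2 and C1 past N9. The angle between the two ring planes goes from about 75° in the form it leaves to 16° at the transition state and to about 70° in the form it reaches. The torsion angle C5-C6-C8-N9 measures 160° at the transition state. H4···H2 at 1.79 Å is the closest contact on its side at the transition state, and at the transition state H1···H7 is down to 1.96 Å. C6-C8 goes from 1.47 Å in the form it leaves to 1.48 Å at the transition state and to 1.47 Å in the form it reaches. The angle C5-C6-C8 goes from 126° in the form it leaves to 129° at the transition state and to 126° in the form it reaches.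

Now we turn to the energies. Gas phase and electronic energy hold throughout, and the start of the turn is the zero. Structures and energies are those of the neural network potential OrbMol v2, which imitates ωB97M-V/def2-TZVPD; only one starting conformer was followed. The turn costs a 13.5 kcal/mol barrier. Start and end differ by 0.4 kcal/mol and count as level. Only this passage was computed, not the one that brings C5 past N9.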